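`N[CH:5]([CH3:2])[CH:9](O)[C:1](=O)O`

C2-C1 has to form. C9-C1 has to break, and C5-C2 has to break. The reaction as drawn is `N[CH:5]([CH3:2])[CH:9](O)[C:1](=O)O>>N/[CH:5]=[CH:9]/O.O=[C:1](O)[CH3:2]`. Its class: steps of two public data sets, computed anew, in which bonds between the same elements form, break and change their order in the same pattern.

What are you looking at on the left? One molecule, an open chain of four carbons with a carboxylic acid at one end. C1 is the acid carbon, and it bears a carbonyl oxygen and a hydroxyl group. C1 is bonded to C9, which carries a hydroxyl group and one hydrogen. C9 is bonded to C5, which carries an amino group and one hydrogen. C5 is bonded to C2, the methyl carbon at the far end of the chain.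

Which of the three bonds is the new one? C2-C1 forms, between the methyl carbon and the acid carbon. C9-C1 breaks, and C5-C2 breaks. And what of C9-C5, the bond between the two middle carbons? It joins the same two atoms on both sides of the arrow, and it rises to a double bond. No bond to oxygen, nitrogen or hydrogen stands among the changes, so the hydroxyl group on C9, the amino group on C5 and both oxygens on C1 stay on the atoms that carry them in the reactant. Where do the four carbons meet? At the saddle point the reacting atoms form a ring of four atoms.

What comes out? Two molecules from one. The new C2-C1 bond makes acetic acid, with the methyl group on C1 in the place of C9. The new double bond makes a two-carbon alkene with an amino group on C5 and a hydroxyl group on C9.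

Electronic energies in the gas phase, barriers from the minimum at the reactant end of the path; both levels on geometries from B3LYP-D3(BJ)/def2-SVP. This step's barrier reads 80.4 kcal/mol at M06-2X/def2-TZVP and 80.1 kcal/mol at ωB97M-V/def2-TZVP, a move by -0.3 kcal/mol. Of its class 413 steps are computed alike: for them that move has a median of +0.6 kcal/mol, and eight of ten lie between -0.9 kcal/mol and +1.7 kcal/mol: this step lies inside that span. In eight of ten or more of these steps the class's median, added to the barrier at M06-2X/def2-TZVP, gave the barrier at ωB97M-V/def2-TZVP to within 1.5 kcal/mol: on a next step of the class computed alike allow for that much. For this step too the sum came within the allowance: 81.0 kcal/mol, 0.9 kcal/mol from its barrier at ωB97M-V/def2-TZVP; with nothing added the two barriers lie 0.3 kcal/mol apart; this step is one of the 413 steps counted.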